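Question: which bonds change in the step `C[C:7](=O)[C@:9]1(C)[CH:3]=[CH:1][C:8](c2ccco2)=[CH:2]1>>C[C:7](=O)[C@H:3]1[C:9](C)=[CH:2][C:8](c2ccco2)=[CH:1]1`, and how high is its barrier?

C7-C3 has to form and C7-C9 has to break: one bond made, one bond lost, both at the carbonyl carbon C7 of the acetyl group. The reactant `C[C:7](=O)[C@:9]1(C)[CH:3]=[CH:1][C:8](c2ccco2)=[CH:2]1` is a cyclopentadiene, a ring of five carbons, and going round it one meets C9, C3, C1, C8 and C2 and returns to C9. C9 is the saturated ring carbon. It bears the acetyl group and a methyl group, and it has no hydrogen. C3 and C1 each bear a hydrogen and are joined by a double bond. C8 bears the furan ring and is joined by the second double bond to C2, which bears a hydrogen. C3 and C2 are the two ring neighbours of C9, and the acetyl group passes from C9 to the adjacent ring carbon C3.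

The two bonds at C7 lie outside the ring, and the ring stays closed. Inside the ring the double bonds change places. C9-C2 rises to a double bond and C3-C1 drops to a single bond. In the same step, C1-C8 rises to a double bond and C8-C2 drops to a single bond.

The product `C[C:7](=O)[C@@H:3]1[CH:1]=[C:8](c2ccco2)[CH:2]=[C:9]1C` is again a cyclopentadiene, now with C3 as its saturated ring carbon, bearing the acetyl group and a hydrogen. C9 keeps its methyl group and is doubly bonded to C2. C8 keeps the furan ring and is doubly bonded to C1. C9 is a stereocentre in the reactant as drawn, and C3 is one in the product. The carbon-oxygen double bond of the acetyl group and the furan ring are drawn alike on both sides. What remains is the height of the saddle point between these two minima.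

No structure was relaxed in a solvent: each number there rests on single points at the gas-phase geometries and is set against the gas phase; energies are electronic, at B3LYP-D3(BJ)/def2-SVP, the barrier counted from the minimum at the reactant end of the path; 0.5 kcal/mol or less counts as about the same. For this passage of the acetyl group from C9 to C3, the calculation finds a barrier of 19.4 kcal/mol in the gas phase. With the conductor-like model, acetonitrile raises the barrier by 0.9 kcal/mol; toluene raises it by 0.5 kcal/mol: the second counts as about the same as in the gas phase. With SMD, acetonitrile raises the barrier by 0.7 kcal/mol; toluene raises it by 0.4 kcal/mol: the second counts as about the same as in the gas phase. Which of the two continuum models is used, the conductor-like one or SMD, moves the barrier by no more than 0.5 kcal/mol for either solvent. Charges are IAO charges. The labelled atoms as drawn are the carbonyl carbon C7 of the acetyl group and the ring carbons C9, C3, C1, C8 and C2; at them C7-C3 forms, C7-C9 breaks, C9-C2 and C1-C8 rise to double bonds, and C3-C1 and C8-C2 drop to single bonds. At the transition state the labelled atoms bear about as much charge, signs aside, as at the reactant end of the path. In every 100 steps computed alike whose labelled atoms bear about as much charge, signs aside, at the transition state, acetonitrile in the conductor-like model lowers the barrier in 46, raises it in 18 and leaves it about the same in 36: this step belongs to the 18 with the higher barrier; in SMD acetonitrile raises this step's barrier.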